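How far along its path does the saddle point of this step lie, and how does that compare with other steps of its class?

Let us begin with what the drawn reaction carries at its reacting atoms: `Clc1ccccc1[C@@H:7]([CH:6]=[CH2:2])[O:8][C:3]#[N:5]>>Clc1ccccc1/[CH:7]=[CH:6]\[CH2:2][N:5]=[C:3]=[O:8]`. As drawn, from left to right, this step is a [3,3]-sigmatropic rearrangement of an allylic cyanate or thiocyanate to an isocyanate or isothiocyanate.

Take the reactant atom by atom. The whole molecule is `[CH2:2]=[CH:6][C@@H:7]([O:8][C:3]#[N:5])c1ccccc1Cl`. C7 is the busy centre: besides its hydrogen, it holds the oxygen O8, the alkene carbon C6 and a benzene ring. That ring bears a chlorine on the ring carbon next to the one joined to C7, the ortho position. C7 is also drawn as a stereocentre. C6 bears one hydrogen and is double-bonded to C2, a methylene end with two hydrogens and no other group. O8 links C7 to C3, the carbon of the cyano group, and N5 is the nitrogen at the end of that group, triple-bonded to C3. The chlorinated ring stands on C7 alone, and the atoms C2, C3, N5 and O8 carry no substituent beyond those just named.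

Now look at the other side, `[O:8]=[C:3]=[N:5][CH2:2]/[CH:6]=[CH:7]\c1ccccc1Cl`. The nitrogen N5 is now attached to the methylene carbon C2, and the oxygen O8 sits at the end of an isocyanate group. C7 keeps its hydrogen and its ring, but it is no longer a stereocentre: it is now an alkene carbon, and the ring and C2 are drawn cis across the double bond.

Comparing the two sides gives the list of changes. Two bonds change outright, and four others change their order. N5-C2 is the new bond, and O8-C7 breaks in the same step. Around the rest of the chain, C3-O8 rises to a double bond and C7-C6 rises to a double bond. N5-C3 drops to a double bond, and C6-C2 drops to a single bond. The alkene has thus moved from C6 and C2 to C7 and C6, and the cyano group has become the isocyanate group. At the saddle point the reacting atoms form a ring of six atoms: C2, C6, C7, O8, C3 and N5.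

Energies are electronic, at B3LYP-D3(BJ)/def2-SVP in the gas phase, counted from the minimum at the reactant end of the path; how far a bond has come means the share made of its change in Wiberg bond order between the path's two ends. The step has a barrier of 13.7 kcal/mol and a reaction energy of -31.3 kcal/mol. At the saddle point N5-C2 measures 2.59 Å (bond order 0.13) and O8-C7 measures 2.04 Å (bond order 0.33). At the saddle point the two forming and breaking bonds have come 37% of their way on the mean; its class, 162 steps computed alike, has a median of 38%, with eight of ten from 34% to 41%: this step lies inside that span. Cut in two at their median reaction energy, -29.8 kcal/mol, these steps part so: the more downhill half has its saddle points at a median of 36%, the other half at 40%: in this class the bonds have come less far at the saddle points of the more downhill steps; this step is of the more downhill half. Three classes, computed alike and ordered by their median reaction energies, each with that median and, behind it, the median of how far the bonds have come at its saddle points: a 1,3-dipolar cycloaddition of a nitrile ylide to an alkene, 166 steps: -61.9 kcal/mol, 23%; this step's class, 162 steps: -29.8 kcal/mol, 38%; a [2+2] cycloreversion of a cyclobutanone to a ketene and an alkene, 32 steps: +22.7 kcal/mol, 52%. In this step's class the bonds have come within 4 points of the class's median in eight of ten or more of the steps: so much to allow for on a next step of the class; less far the more downhill that next step is. At the more reliable ωB97M-V/def2-TZVP the median reaction energy for the 1,3-dipolar cycloaddition of a nitrile ylide to an alkene would be about -70 kcal/mol in place of -61.9 kcal/mol.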